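Which bonds have to be made and broken in `C[O:3][CH2:7][C@H:4]1C[C@H]1O>>C[O+:3]=[CH-:7].OC1C[CH2:4]1`?

The steps of its class are taken from two public data sets and computed anew: those in which the same pattern of bonds between the same elements forms, breaks and changes in order.

Between the named atoms, C4-H7 forms, C7-H7 breaks and C7-C4 breaks, all in the same step, and O3-C7 rises to a double bond.

What is the reactant? It is `COC[C@H]1C[C@H]1O`, a cyclopropane with two substituents. Its ring holds three carbons: one bears a hydroxyl group, one is a methylene, and one bears a methoxymethyl group.

What sits at the reacting atoms? C4 is the ring carbon of the methoxymethyl group. It bears one hydrogen, the side-chain carbon C7 and two ring neighbours, the methylene and the carbon with the hydroxyl group. C7 is a methylene between C4 and O3, with H7 as one of its two hydrogens. O3 is an ether oxygen, joined to C7 and to a methyl group. The hydroxyl group and the ring methylene carry no labels, and none of their bonds changes.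

Which atom receives H7? H7 is bonded to C7 on the left of the reaction and to C4 on the right, so the ring carbon that held the side chain takes over that hydrogen in its place.

What is new on the right? Two molecules stand there. One is `OC1C[CH2:4]1`, cyclopropanol, with C4 bearing the former H7 where the side chain stood. The other is `[CH-:7]=[O+:3]C`, with O3-C7 drawn as a double bond, a formal negative charge on C7, which keeps one hydrogen, and a formal positive charge on O3, which keeps the methyl group.

What do the reacting atoms form at the saddle point? There C4, C7 and H7 make a ring of three atoms, and O3-C7 lies outside it.

Counted from the minimum at the reactant end of the path: electronic energies, gas phase, geometries from B3LYP-D3(BJ)/def2-SVP throughout.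

The barrier of this step: 79.9 kcal/mol at B3LYP/def2-SVP; 79.8 kcal/mol at B3LYP-D3(BJ)/def2-SVP; the move, -0.1 kcal/mol.

For that change the class's median is -0.3 kcal/mol over 223 steps computed alike; eight of ten lie between -0.6 kcal/mol and +0.2 kcal/mol; this step lies inside that span.

A small median move, -0.3 kcal/mol: what counts on a next step of this class computed alike is the allowance, 0.5 kcal/mol around the barrier at B3LYP/def2-SVP with the median added: it held in eight of ten or more of these steps.

On this step itself 79.9 kcal/mol with the median added gives 79.6 kcal/mol, 0.2 kcal/mol from the 79.8 kcal/mol at B3LYP-D3(BJ)/def2-SVP: within that allowance; with nothing added the two barriers lie 0.1 kcal/mol apart; this step is one of the 223 steps counted.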